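`O=[C:8]=[CH:5]F.CC(C)C=[C:9]=[O:2]`

Which groups sit on the atoms that react? C5 of the ketene `O=[C:8]=[CH:5]F` carries a fluorine and a hydrogen, and its neighbour C8 is the middle carbon of the ketene, with a doubly bonded oxygen as its other partner. In the ketene `CC(C)C=[C:9]=[O:2]`, C9 is the middle carbon and O2 is the oxygen doubly bonded to it, while the carbon on the far side of C9 carries a hydrogen and an isopropyl group. The reaction as drawn is `O=[C:8]=[CH:5]F.CC(C)C=[C:9]=[O:2]>>CC(C)/C=[C:9]1/[C@H:5](F)[C:8](=O)[O:2]1`.

The step drawn here, read from left to right, is a [2+2] cycloaddition of two ketenes to a 4-alkylidene beta-lactone (the diketene type).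

Which bonds are made? Two bonds form. C5-C9 joins the fluorine-bearing carbon of the fluoroketene to the middle carbon of the isopropylketene. C8-O2 joins the middle carbon of the fluoroketene to the oxygen of the isopropylketene.

Which bonds of the two ketenes change their order? C5-C8, the carbon-carbon double bond of the fluoroketene, drops to a single bond. C9-O2, the carbon-oxygen double bond of the isopropylketene, drops to a single bond.

What is new in the product? It holds a four-membered ring of three carbons and one oxygen. C8 now bears the ring oxygen O2 and keeps its doubly bonded oxygen, so it is the lactone carbonyl carbon. C9 now bears O2 and C5 within the ring, and its double bond to the isopropyl-bearing carbon lies outside the ring. C5 is now a stereocentre, with fluorine, hydrogen, C8 and C9 as its four partners.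

Both barriers are electronic energies in the gas phase, counted from the separated molecules, on geometries from B3LYP-D3(BJ)/def2-SVP. This step's barrier is 16.5 kcal/mol at B3LYP/def2-SVP and 12.7 kcal/mol at B3LYP-D3(BJ)/def2-SVP: it moves by -3.8 kcal/mol. The class's own record, 266 steps computed alike: a median move of -6.1 kcal/mol, eight of ten from -7.6 kcal/mol to -4.8 kcal/mol: this step lies over the upper end of that span. Add the class's median to a barrier at B3LYP/def2-SVP: in eight of ten or more of these steps the sum lay within 1.5 kcal/mol of the barrier at B3LYP-D3(BJ)/def2-SVP; on a next step of the class allow for as much. Held against this step: the sum, 10.4 kcal/mol, lies 2.3 kcal/mol from the barrier at B3LYP-D3(BJ)/def2-SVP, 12.7 kcal/mol: outside the allowance.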